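I start with what is drawn. In `[O:2]=[C:8]=[CH:9][C:5](=[O:4])Br`, C5 carries a bromine and is double-bonded to O4. C9 links C5 to C8, and C8 is the central ketene carbon, double-bonded to O2 and to C9. In `[CH:7]#[C:3]C`, C3 bears a methyl group and C7 bears a hydrogen, and a triple bond joins them. I write the step down: `Br[C:5]([CH:9]=[C:8]=[O:2])=[O:4].C[C:3]#[CH:7]>>C[c:3]1[c:8](=[O:2])[cH:9][c:5](Br)[o:4][cH:7]1`. As drawn, from left to right, this step is a [4+2] cycloaddition of an alpha-oxoketene with an alkyne to a 4H-pyran-4-one. Two bonds form, O4-C7 and C8-C3. The drawn product holds a six-membered ring.

I turn to what one would expect from these structures. The forecaster reasoned that O2 and the bromine-bearing acyl group would make C8 the most electrophilic site. It thought the methyl group on C3 would make the triple bond nucleophilic enough to start bonding there. So C8-C3 should form first, and O4-C7 should lag. The forecaster pictured a first stage of carbon-carbon bonding and a second stage of ring closure at O4. It concluded that the path would run in two stages. The forecaster reasoned that a long carbon-oxygen bond and a stabilized product ring should put the transition state in the centre. The forecaster argued that a weakly activated alkyne and a bromine that weakens O4 as a nucleophile should both add to the barrier.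

Now I walk the path. Energies are given in electronic energy at B3LYP-D3(BJ)/def2-SVP in the gas phase, unless something else is named, and a barrier is counted from the complex of the two partners. Bond orders are Wiberg bond orders in the IAO basis and charges are IAO charges. I watch O4-C7 and C8-C3 from here on. 1% into the stretch of the path in which the bonds change, the electronic energy at B3LYP-D3(BJ)/def2-SVP in the gas phase stands at 13.7 kcal/mol above the complex of the two partners; O4-C7 is 2.45 Å long (bond order 0.04), C8-C3 is 2.54 Å long (0.08).

Where does the transition state lie? The transition state lies at 35% of the stretch of the path in which the bonds change. The blind forecast that the transition state would be central does not hold: judged by how far the bond changes have come at the transition state, 25% on average (under 40% early, over 60% late), the transition state is early; the per cent of the stretch says where it lies on the way, which is another measure.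

How high does the climb go? The calculation gives a 28.5 kcal/mol barrier in electronic energy above the complex of the two partners at ωB97M-V/def2-TZVP//B3LYP-D3(BJ)/def2-SVP in the gas phase. The path itself has a 21.5 kcal/mol barrier in electronic energy above the complex of the two partners at B3LYP-D3(BJ)/def2-SVP in the gas phase. The blind forecast of 23.0 kcal/mol for the barrier in electronic energy above the complex of the two partners at B3LYP-D3(BJ)/def2-SVP in the gas phase was 1.5 kcal/mol too high, which counts as a hit.

Do O4-C7 and C8-C3 change together or one after the other? The blind forecast that C8-C3 would change before O4-C7 along the path holds: along the path C8-C3 changes before O4-C7. I take each bond in turn. C8-C3 is half changed at 45% of the stretch of the path in which the bonds change. O4-C7 is half changed at 63% of that stretch. As for the shape of the path, the blind forecast that the path would run in two stages does not hold: the path runs in one stage.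

I look again at O4-C7 and C8-C3. 49% into the stretch of the path in which the bonds change, the electronic energy at B3LYP-D3(BJ)/def2-SVP in the gas phase stands at 18.4 kcal/mol above the complex of the two partners; O4-C7 is 2.13 Å long (bond order 0.32), C8-C3 is 1.86 Å long (0.59). The point at 49% of that stretch is not the path's end: its energy stands 64.8 kcal/mol above the minimum at the product end of the path. The step has a reaction energy in electronic energy between the minima at the two ends of the path at B3LYP-D3(BJ)/def2-SVP in the gas phase that comes to -46.4 kcal/mol.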